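`C/[C:3](=[CH:5]/[C:2](C(F)(F)F)=[O:7])[O:8][C:9](=O)c1ncco1`

Look at the two bonds to be made and broken, O7-C9 and O8-C9, in the labelled reaction: `C/[C:3](=[CH:5]/[C:2](C(F)(F)F)=[O:7])[O:8][C:9](=O)c1ncco1>>C[C:3](/[CH:5]=[C:2](/C(F)(F)F)[O:7][C:9](=O)c1ncco1)=[O:8]`. As drawn, from left to right, this step is a 1,5-shift of an acyl group between the two oxygens of an enol ester of a 1,3-dicarbonyl compound.

What do you have on the left? A chain of three carbons, C3, C5 and C2. C3 bears a methyl group, a double bond to C5 and the ester oxygen O8. C5 bears one hydrogen. C2 bears a trifluoromethyl group and a double bond to O7, and that end of the chain is a ketone. What sits on O8? The acyl carbon C9, which has its own carbonyl oxygen and is bonded to a ring. That ring is a five-membered oxazole, with nitrogen and oxygen both bonded to the ring carbon that carries the carbonyl. As drawn, O8 and C2 stand on the same side of the double bond between C3 and C5. O7 and O8 are the two oxygens at the ends of the chain.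

What has to happen to C9? It is bonded to O8 on the left and to O7 on the right: O7-C9 is the new bond, and O8-C9 is lost. And the chain between the two oxygens? Four bonds there change their order. C3-O8 rises to a double bond, C5-C3 drops to a single bond, C2-C5 rises to a double bond, and O7-C2 drops to a single bond.

On the right, C3 is the ketone carbon, bearing the methyl group and O8, and C2 bears the trifluoromethyl group and the ester oxygen O7, with O7 and C3 on the same side of the new double bond.

Counted from the reactant at its lowest located minimum; in this class one molecule passes through the saddle point; all at B3LYP-D3(BJ)/def2-SVP in the gas phase, the geometries and harmonic frequencies too. Added here is the change in zero-point energy, the energy that a molecule's vibrations keep even at absolute zero. This reaction's barrier: 16.2 kcal/mol in electronic energy, 15.2 kcal/mol with zero-point energy; the correction is -1.0 kcal/mol. 213 reactions of the class are counted: their median correction is -0.5 kcal/mol, and four of five run from -0.9 kcal/mol to -0.3 kcal/mol. Among these reactions a correction of -0.5 kcal/mol brought the electronic barrier to the one with zero-point energy, within a margin of 0.4 kcal/mol, in at least four cases in five. What the median correction gives here, 15.7 kcal/mol, misses the computed 15.2 kcal/mol by 0.5 kcal/mol: outside the margin.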